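In `[CH2:2]=[CH:5][CH2:3][B-:9](F)(F)[N+:7](=[CH2:8])CCCC`, the boron atom B9 carries two fluorine atoms, the nitrogen atom N7 and an allyl group bound through its methylene carbon C3. Next to C3 stands C5, and C5 is joined by a double bond to the terminal methylene carbon C2. N7 bears a butyl chain and is joined by a double bond to a second terminal methylene carbon, C8. As drawn, B9 has a formal negative charge and N7 a formal positive one. C2 and C8 each sit at the end of a double bond, and they are linked through the chain C2, C5, C3, B9, N7, C8, which counts six atoms. The step as drawn is `CCCC[N+:7]([B-:9](F)(F)[CH2:3][CH:5]=[CH2:2])=[CH2:8]>>CCCC[N:7]([B:9](F)F)[CH2:8][CH2:2][CH:5]=[CH2:3]`. As drawn, from left to right, this step is a transfer of the allyl group from boron to the imine carbon within the adduct of an allylborane with an imine, over a ring of six, giving an aminoborane. Reading the two sides against each other, C2-C8 forms and C3-B9 breaks. C5-C3 rises to a double bond, C2-C5 drops to a single bond, and N7-C8 drops to a single bond. In `[CH2:3]=[CH:5][CH2:2][CH2:8][N:7](CCCC)[B:9](F)F` the formal charges are gone: B9 carries its two fluorine atoms and N7, while N7 carries B9, the butyl chain and C8. The allyl group now hangs on C8 through C2, with its double bond between C5 and C3.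

What follows is electronic energy at B3LYP-D3(BJ)/def2-SVP in the gas phase, with each barrier counted from the minimum at the reactant end of the path, wherever nothing else is named, and charges are IAO charges and bond orders are Wiberg bond orders in the IAO basis. This step's numbers are for its boat transition state. The bonds to watch along the path are C2-C8 and C3-B9. 25% of the way along the stretch of the path in which the bonds change, the electronic energy at B3LYP-D3(BJ)/def2-SVP in the gas phase lies 7.3 kcal/mol above the minimum at the reactant end of the path; C2-C8 measures 2.42 Å (bond order 0.16), C3-B9 measures 1.73 Å (0.74). Where does the transition state lie? The transition state lies at 46% of the stretch of the path in which the bonds change. How high does the path go there? The calculation arrives at a barrier that comes to 11.1 kcal/mol above the minimum at the reactant end of the path, in electronic energy at B3LYP-D3(BJ)/def2-SVP in the gas phase. Beside it stands a barrier that comes to 15.3 kcal/mol above the minimum at the reactant end of the path, in electronic energy at ωB97M-V/def2-TZVP//B3LYP-D3(BJ)/def2-SVP in the gas phase. How far has the bond change gone at that point? At the transition state the two forming and breaking bonds stand, on average, at 42% of their change in bond order; under 40% counts as early and over 60% as late, so it is central; the per cent of the stretch measures something else, the place on the way. The path has a single stage. The same pair, C2-C8 and C3-B9, is read again on the far side of the saddle point. 97% of the way along the stretch of the path in which the bonds change, the electronic energy at B3LYP-D3(BJ)/def2-SVP in the gas phase lies 14.1 kcal/mol below the minimum at the reactant end of the path; C2-C8 measures 1.59 Å (bond order 0.94), C3-B9 measures 2.56 Å (0.06). The point at 97% of that stretch is not the path's end: its energy stands 9.8 kcal/mol above the minimum at the product end of the path. The whole step comes with a -23.9 kcal/mol reaction energy between the minima at the two ends of the path, in electronic energy at B3LYP-D3(BJ)/def2-SVP in the gas phase.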